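The bonds to be made and broken in `C[S@@:8]([CH2:2][C:9](Cl)=[CH2:7])=[N:5]C(=O)c1ccc(C(F)(F)F)cc1>>C[S:8][N:5](C(=O)c1ccc(C(F)(F)F)cc1)[CH2:7][C:9](Cl)=[CH2:2]` are C7-N5, which forms, and C2-S8, which breaks. The step drawn here, read from left to right, is a [2,3] rearrangement of an allyl sulfilimine to an N-allyl sulfenamide. The reactant `[CH2:7]=[C:9](Cl)[CH2:2][S@:8](C)=[N:5]C(=O)c1ccc(C(F)(F)F)cc1` is built around the sulfur atom S8, a stereocentre as drawn, which carries a methyl group, the methylene carbon C2 and a double bond to the nitrogen atom N5. N5 bears one further substituent, a benzoyl group attached through its carbonyl carbon, and the benzene ring of that group carries a trifluoromethyl group on the ring carbon opposite the carbonyl substituent. C2 is joined to C9, an alkene carbon that carries a chlorine atom and a double bond to the terminal methylene carbon C7. Read along the connections, N5, S8, C2, C9 and C7 make an open chain of five atoms, with N5 and C7 at its two ends and no bond between them in the reactant. The new bond joins those two ends, and the bond that is lost lies in the middle of the chain. In the same step, C7-C9 drops to a single bond and C9-C2 rises to a double bond. In the product `[CH2:2]=[C:9](Cl)[CH2:7][N:5]([S:8]C)C(=O)c1ccc(C(F)(F)F)cc1`, N5 now bears C7 as well as the carbonyl carbon, and its link to S8 is drawn as a single bond; C2 is now the terminal methylene carbon of the alkene. Gas phase, electronic energies, barriers from the reactant at its lowest located minimum; the geometries come from B3LYP-D3(BJ)/def2-SVP. 26.8 kcal/mol at M06-2X/def2-TZVP, 28.2 kcal/mol at ωB97M-V/def2-TZVP: this step's barrier moves by +1.4 kcal/mol between the two. The moves of 70 steps computed alike in its class have the median +1.3 kcal/mol; eight of ten of those steps lie between +0.8 kcal/mol and +1.7 kcal/mol: this step lies inside that span. The barrier at ωB97M-V/def2-TZVP of a next step computed alike is estimated by its barrier at M06-2X/def2-TZVP with the class's median added, give or take 0.5 kcal/mol: the sum lay that near in eight of ten or more of the steps counted. If nothing is added, this step's barrier at M06-2X/def2-TZVP is 1.4 kcal/mol off the one at ωB97M-V/def2-TZVP; the sum comes to 28.1 kcal/mol with the median, 0.1 kcal/mol away: within the allowance. None of the 70 steps counted is this step.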